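`COC(OC)/[C:2](=[CH:7]/[O:5][C:9](C)=O)[C:8](C)=[O:3]`

O3-C9 forms and O5-C9 breaks in this reaction: `COC(OC)/[C:2](=[CH:7]/[O:5][C:9](C)=O)[C:8](C)=[O:3]>>COC(OC)/[C:2]([CH:7]=[O:5])=[C:8](\C)[O:3][C:9](C)=O`. Reading the drawing from left to right, the acetyl group is bound through its carbonyl carbon C9 to O5, and O5 is attached to C7. C7 carries one hydrogen and is double-bonded to C2. C2 also carries the dimethoxymethyl group and C8, and C8 is a ketone carbon with a methyl group and the oxygen O3. So the acetyl group leaves O5 and ends up on O3. In the drawing, C2-C7 drops to a single bond, C8-C2 rises to a double bond, C7-O5 rises to a double bond and O3-C8 drops to a single bond. The right-hand side has an aldehyde at C7, and the dimethoxymethyl group is still on C2.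

The step drawn here, read from left to right, is a 1,5-shift of an acyl group between the two oxygens of an enol ester of a 1,3-dicarbonyl compound.

Anyone planning around this compound has three plain questions. How high is the barrier for moving the acetyl group across? How do the two ends of the step compare? How far do those numbers differ from one level to the next?

The saddle point and the minima on both sides were optimised at B3LYP-D3(BJ)/def2-SVP, and every other level here is a single point on those structures. For the energies, the level is B3LYP-D3(BJ)/def2-SVP in the gas phase and the energies are given in electronic energy, unless something else is named; a barrier is counted from the reactant at its lowest located minimum.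

Moving the acetyl group from O5 to O3 costs a barrier of 13.2 kcal/mol in electronic energy above the reactant at its lowest located minimum at B3LYP-D3(BJ)/def2-SVP in the gas phase. For the two ends of the step, the calculation has a reaction energy of 2.3 kcal/mol in electronic energy between the separate, relaxed molecules of the two sides at B3LYP-D3(BJ)/def2-SVP in the gas phase.

What becomes of the numbers when the basis set is swapped? The step now comes out with a barrier of 13.2 kcal/mol in electronic energy above the reactant at its lowest located minimum at B3LYP-D3(BJ)/6-31G(d)//B3LYP-D3(BJ)/def2-SVP in the gas phase. Its two ends show a reaction energy of 2.7 kcal/mol in electronic energy between the separate, relaxed molecules of the two sides at B3LYP-D3(BJ)/6-31G(d)//B3LYP-D3(BJ)/def2-SVP in the gas phase. In electronic energy in the gas phase, the change from B3LYP-D3(BJ)/def2-SVP to B3LYP-D3(BJ)/6-31G(d)//B3LYP-D3(BJ)/def2-SVP moves the barrier, counted from the reactant at its lowest located minimum, by 0.0 kcal/mol, which counts as about the same.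

And with a different functional on that same basis set? Here the acetyl transfer has a barrier of 17.2 kcal/mol in electronic energy above the reactant at its lowest located minimum at M06-2X/6-31G(d)//B3LYP-D3(BJ)/def2-SVP in the gas phase. The two ends of the step come with a reaction energy of 2.4 kcal/mol in electronic energy between the separate, relaxed molecules of the two sides at M06-2X/6-31G(d)//B3LYP-D3(BJ)/def2-SVP in the gas phase. In electronic energy in the gas phase, the change from B3LYP-D3(BJ)/def2-SVP to M06-2X/6-31G(d)//B3LYP-D3(BJ)/def2-SVP raises the barrier, counted from the reactant at its lowest located minimum, by 4.0 kcal/mol.

And with functional and basis set both new? The acetyl transfer here comes with a barrier of 16.2 kcal/mol in electronic energy above the reactant at its lowest located minimum at ωB97X-D/6-311+G(d,p)//B3LYP-D3(BJ)/def2-SVP in the gas phase. Reactant and product are separated by a reaction energy of 3.3 kcal/mol in electronic energy between the separate, relaxed molecules of the two sides at ωB97X-D/6-311+G(d,p)//B3LYP-D3(BJ)/def2-SVP in the gas phase. In electronic energy in the gas phase, the change from B3LYP-D3(BJ)/def2-SVP to ωB97X-D/6-311+G(d,p)//B3LYP-D3(BJ)/def2-SVP raises the barrier, counted from the reactant at its lowest located minimum, by 3.0 kcal/mol.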